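What does this bicyclic ketone do when it gives up its bridge, and how high is the barrier?

Start with the reactant, `COC[C:2]1=[C:3](Cl)[C@@H:8]2CC[C@H:1]1[C:6]2=[O:7]`, and the groups at the atoms that react. C3 bears a chlorine and C2 bears a methoxymethyl group, and these two carbons share the one carbon-carbon double bond of the molecule. C8 and C1 are the two bridgeheads, each with one hydrogen; C8 is bonded to C3, and C1 to C2. C6 is the ketone carbon, with O7 as its oxygen, and its two remaining bonds run to C8 and C1. A chain of two methylene groups links C8 and C1 on the other side. The products as drawn are `COC[C:2]1=[CH:1]CC[CH:8]=[C:3]1Cl` and `[C-:6]#[O+:7]`. As drawn, from left to right, this step is a cheletropic loss of carbon monoxide from a cyclic ketone to a diene.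

Now count the rings of the reactant. A six-membered carbon ring runs through C1, C2, C3, C8 and the two methylene carbons, and C6 spans it from C8 to C1, so two five-membered rings close as well.

Two bonds break in this step: C8-C6 and C1-C6. Both are bonds of the ketone carbon, so C6 and O7 leave as one unit. C6-O7, a double bond in the ketone, is a triple bond in carbon monoxide, with a formal negative charge on C6 and a formal positive charge on O7. In the ring, C8-C3 rises to a double bond, C2-C1 rises to a double bond, and C3-C2 drops to a single bond. The six-membered ring is now the one ring of the organic product, and it holds two double bonds joined through C3-C2.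

Counted from the reactant at its lowest located minimum: electronic energies, gas phase, geometries from B3LYP-D3(BJ)/def2-SVP throughout. Between B3LYP-D3(BJ)/def2-SVP and B3LYP-D3(BJ)/def2-TZVP this step's barrier moves by -2.5 kcal/mol: from 34.7 kcal/mol to 32.2 kcal/mol. Eight of ten of the 378 steps of its class computed alike show a move between -4.0 kcal/mol and -2.7 kcal/mol, with a median of -3.5 kcal/mol: this step lies over the upper end of that span. For a next step of this class computed alike: add the class's median to the barrier at B3LYP-D3(BJ)/def2-SVP and allow for 0.8 kcal/mol: so near the sum came to the barrier at B3LYP-D3(BJ)/def2-TZVP in eight of ten or more of these steps. On this step itself 34.7 kcal/mol with the median added gives 31.2 kcal/mol, 1.0 kcal/mol from the 32.2 kcal/mol at B3LYP-D3(BJ)/def2-TZVP: outside that allowance.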